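The groups on and next to the reacting atoms can be read from the drawing: `C[c:9]1[cH:8][cH:2]oc(=O)[cH:7]1.CO[C:5]#[C:1]C>>CO[C:5]1=[C:1](C)[C@@H:2]2OC(=O)[C@H:7]1[C:9](C)=[CH:8]2`. As drawn, from left to right, this step is a Diels-Alder reaction of a 2-pyrone with an alkyne. The pyrone `C[c:9]1[cH:8][cH:2]oc(=O)[cH:7]1` is a cyclic lactone with a methyl group on one ring carbon. In it, C7 bears a hydrogen and lies between the lactone carbonyl carbon and C9, the carbon with the methyl group. C2 bears a hydrogen as well and lies between the ring oxygen and C8, which also carries a hydrogen. The alkyne `C[C:1]#[C:5]OC` has a methoxy group on C5 and a methyl group on C1. The product `CO[C:5]1=[C:1](C)[C@H:2]2[CH:8]=[C:9](C)[C@@H:7]1C(=O)O2` is a bridged bicyclic lactone. Two bonds form: C7-C5 links the carbon beside the carbonyl group to the alkyne carbon with the methoxy group, and C2-C1 links the carbon beside the ring oxygen to the alkyne carbon with the methyl group. No bond breaks as drawn. C7-C9 and C8-C2 drop to single bonds, C9-C8 rises to a double bond, and C5-C1, triple in the alkyne, is a double bond in the product. C7 and C2 are the two bridgeheads, each a drawn stereocentre with one hydrogen, and the lactone group spans them through its carbonyl carbon and its oxygen. All energies are electronic energies in the gas phase; a reaction energy is the difference between the separate, relaxed molecules of the two sides; the geometries come from B3LYP-D3(BJ)/def2-SVP and stay the same at both levels. This step's reaction energy is -38.9 kcal/mol at M06-2X/def2-TZVP and -45.0 kcal/mol at ωB97M-V/def2-TZVP; that is a shift of -6.1 kcal/mol. In this class, with 389 steps counted, the median shift is -4.9 kcal/mol and eight of ten fall between -5.9 kcal/mol and -4.3 kcal/mol; this step is among those counted and lies under that span. For a further step in this class, the class's rule gives its reaction energy at ωB97M-V/def2-TZVP as the one at M06-2X/def2-TZVP less 4.9 kcal/mol, give or take 1.0 kcal/mol, as far as that span reaches from the median; that margin is on the change of level alone. For this step the rule yields -38.9 kcal/mol less 4.9 kcal/mol, that is -43.8 kcal/mol, against -45.0 kcal/mol at ωB97M-V/def2-TZVP, 1.2 kcal/mol away, outside the margin.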